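The bonds to name in `C[n:5]1[n:3][n:2][c:1](-c2ccc(-c3ccco3)cc2)[n:8]1>>C[N-:5][N+:8]#[C:1]c1ccc(-c2ccco2)cc1.[N:3]#[N:2]` are C1-N2 and N5-N3: these two have to break, and no bond has to form between atoms that start apart. The step drawn here, read from left to right, is a loss of dinitrogen from a 2-substituted tetrazole to a nitrile imine. What is the molecule on the left? It is a five-membered ring of four nitrogens and one carbon. You can walk round it by the labels: N5 is bonded to N3, N3 to N2, N2 to C1, C1 to N8, and N8 back to N5. Which groups sit at the reacting atoms? N5 carries a methyl group. C1 carries a benzene ring, and at the para position of that benzene ring stands a furan ring, attached through the carbon next to the furan oxygen. What do you have on the right? Two molecules. One is dinitrogen, `[N:3]#[N:2]`, made of N3 and N2, with N3-N2 drawn as a triple bond. The other is the nitrile imine `C[N-:5][N+:8]#[C:1]c1ccc(-c2ccco2)cc1`, an open chain. Read it from the methyl group: next comes N5, with a formal negative charge, then N8, with a formal positive charge, then C1, which carries the benzene ring. C1-N8 is drawn there as a triple bond. With C1-N2 gone, C1 has two neighbours, N8 and the benzene ring. With N5-N3 gone, N5 has two neighbours, N8 and the methyl carbon. By reaction energy is meant the difference between the separate, relaxed molecules of the two sides; only the level of the energy changes: the geometries are those of B3LYP-D3(BJ)/def2-SVP; all energies are electronic energies in the gas phase. The reaction energy of this step is 28.0 kcal/mol at B3LYP-D3(BJ)/def2-SVP, 20.4 kcal/mol at B3LYP-D3(BJ)/def2-TZVP: the reaction energy shifts by -7.6 kcal/mol. Over 274 counted steps of this class, the median shift is -7.1 kcal/mol, with eight of ten between -7.6 kcal/mol and -6.4 kcal/mol; this step is among those counted and lies at the lower end of that span. For a further step in this class, the estimate of the reaction energy at B3LYP-D3(BJ)/def2-TZVP is the value at B3LYP-D3(BJ)/def2-SVP less 7.1 kcal/mol, usually to within 0.7 kcal/mol (how far the span above reaches from its median); that margin is on the change of level alone. On this step: 28.0 kcal/mol less 7.1 kcal/mol gives 20.9 kcal/mol, where B3LYP-D3(BJ)/def2-TZVP gives 20.4 kcal/mol; 0.5 kcal/mol apart, inside the margin.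

How often such an estimate holds was counted on some computed cases of the class; for further cases it may hold less often.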